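On seeing the two structures, the forecaster pictured two hydrogens passing across from one molecule to the other within a ring of six reacting atoms. It reasoned that one hydrogen would travel from carbon to nitrogen like a hydride. The forecaster thought the hydroxyl hydrogen would travel from oxygen to nitrogen as a proton.

Which molecule is which? The drawn structures settle that: partner A is `C[CH2:6][OH:1]`, which bears O1, H6, C6 and H1, and partner B is `[H]/[N:5]=[N:2]/N=C`, which bears N2 and N5. The whole step is `[H]/[N:5]=[N:2]/N=C.C[CH2:6][OH:1]>>C[CH:6]=[O:1].C=N[NH:2][NH2:5]`. H6-N2 forms and H1-N5 forms. C6-H6 breaks and O1-H1 breaks. C6-O1 rises to a double bond, and N2-N5 drops to a single bond.

How was the height of the climb estimated? The forecaster reasoned that the two transfers would help each other along. It thought that the imine group next to the nitrogen-nitrogen double bond should make N2 a poorer receiver of the hydride, and that this should add to the climb. The forecaster held that the methyl group on C6 should ease the departure of H6. From ring transfers of this kind it guessed a value for the barrier.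

Where along the path was the saddle point placed? The forecaster argued that the reaction should cost about as much as it repays. It expected a central transition state for that reason. The forecaster pictured H6 roughly midway between C6 and N2, and it guessed one length for the stretched bond and one for the new bond.

What does the geometry look like? The calculation finds a saddle point with 1.46 Å for H6-N2 and 1.15 Å for H1-N5 and 1.28 Å for C6-H6 and 1.35 Å for O1-H1 at the transition state. For the two bonds of the alcohol, the starting point is a C6-H6 distance of 1.11 Å at the reactant end of the path and an O1-H1 distance of 0.98 Å.

How far has each bond changed there? A convention comes in at this point: charges are IAO charges and bond orders are Wiberg bond orders in the IAO basis, at B3LYP-D3(BJ)/def2-SVP. On the carbon side, C6-H6 stands at 40% of its change in bond order at the transition state, and H6-N2 stands at 38% of its change in bond order. On the oxygen side, O1-H1 stands at 65% of its change in bond order, and H1-N5 stands at 65% of its change in bond order. Over all four, on average the four forming and breaking bonds stand at 52% of their change in bond order. As for the course of the changes, along the path the bonds change in one stage.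

How high is the climb? The energies need their convention: what follows is electronic energy at ωB97M-V/def2-TZVP on geometries from B3LYP-D3(BJ)/def2-SVP in the gas phase wherever nothing else is named, with each barrier counted from the complex of the two partners. The calculation gives a barrier of 42.9 kcal/mol in electronic energy above the complex of the two partners at ωB97M-V/def2-TZVP//B3LYP-D3(BJ)/def2-SVP in the gas phase. For the step as a whole it gives a reaction energy of -4.1 kcal/mol in electronic energy between the minima at the two ends of the path at ωB97M-V/def2-TZVP//B3LYP-D3(BJ)/def2-SVP in the gas phase. At this level and between these minima, the step is more downhill than the rough balance that the forecaster expected.

What does reaching the saddle point cost each molecule? According to the calculation, the electronic distortion energy of partner A at B3LYP-D3(BJ)/def2-SVP in the gas phase, 59.6 kcal/mol, is larger than that of partner B, 7.9 kcal/mol. Against this cost stands an electronic interaction energy of -43.8 kcal/mol between the two distorted partners at the transition state at B3LYP-D3(BJ)/def2-SVP in the gas phase.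

Now the guesses, one at a time. On the height: the blind forecast of 32.0 kcal/mol for the barrier in electronic energy above the complex of the two partners at ωB97M-V/def2-TZVP//B3LYP-D3(BJ)/def2-SVP in the gas phase came out 10.9 kcal/mol too low. On the place of the saddle point: the blind forecast that the transition state would be central holds: the transition state is central. On the new bond to nitrogen: the blind forecast of 1.32 Å for H6-N2 at the transition state came out 0.14 Å too short, which counts as a hit. On the bond from carbon: the forecast of 1.38 Å for C6-H6 came out 0.10 Å too long, which counts as a hit.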